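The question: how high is the barrier of the step `C[CH:8]=[N+:6]=[N-:2].O=[N+]([O-])c1ccc(C[C:9]#[CH:4])cc1>>C[C@H:8]1[N:6]=[N:2][CH:4]=[C:9]1Cc1ccc([N+](=O)[O-])cc1`, how long are its two new contacts at the transition state, and where along the path does that transition state lie?

The forecaster thought that the methyl group on C8 would raise the dipole's highest occupied orbital and make that carbon a soft nucleophile. As drawn, from left to right, this step is a 1,3-dipolar cycloaddition of a diazo compound to an alkyne. Partner A is `C[CH:8]=[N+:6]=[N-:2]`, which bears N2, N6 and C8, and partner B is `[CH:4]#[C:9]Cc1ccc([N+](=O)[O-])cc1`, which bears C4 and C9. As drawn, C8 carries the methyl group and a hydrogen, C9 carries the methylene arm that leads to the nitrophenyl ring, and C4 is the terminal alkyne carbon with its hydrogen. C8-C9 forms and N2-C4 forms. With them, C8, N6, N2, C4 and C9 make up a ring of five atoms in the product, and N6 stays bonded to both C8 and N2.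

The forecaster judged that the benzylic group on C9 would activate that carbon only weakly, through induction from the distant nitro group. It expected the two new bonds to grow unevenly, with the carbon-carbon bond running ahead of the nitrogen-carbon bond. It reasoned that the dipole carbon would be the better donor and the terminal alkyne carbon the better acceptor. From this it expected a shorter carbon-carbon distance and a longer nitrogen-carbon distance. It also reasoned that both distances would stay well above their final values. The saddle point should therefore be early. For the barrier, the forecaster argued that the alkyne would have to bend at both ends, and that this bending would cost distortion energy. It expected the climb to start from a weakly bound complex of the two molecules. It thought that the methyl on C8 and the benzylic arm on C9 would repel each other as the two carbons met, and that this repulsion should push the barrier up further.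

Now the calculation, beginning with the geometry. In the calculation, the path runs in one stage. The optimised saddle point has a C8-C9 distance of 2.27 Å at the transition state. The forecast of 2.22 Å for C8-C9 turned out 0.05 Å too short, which counts as a hit. The other new contact in that structure comes with an N2-C4 distance of 2.31 Å. The forecast of 2.52 Å for N2-C4 turned out 0.21 Å too long. The product carries a C8-C9 distance of 1.50 Å at the product end of the path and an N2-C4 distance of 1.43 Å.

How far have the bonds come at the saddle point? Bond orders are Wiberg bond orders in the IAO basis and charges are IAO charges, at B3LYP-D3(BJ)/def2-SVP. The bond order of C8-C9 at the transition state, 0.30, and that of N2-C4, 0.27, are about the same. Among the bonds already present in the partners, the same structure shows a C8-N6 bond order of 1.30 at the transition state, a C9-C4 bond order of 2.56 and an N6-N2 bond order of 2.29. C8-C9 has covered 29% of the way to its product bond order, and N2-C4 has covered 24% of the way to its product bond order. The two forming bonds have made 26% of their change in bond order on average, with a synchronicity of 0.89 at the transition state. The blind forecast that the transition state would be early holds: the saddle point is early.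

The energy comes next. Here the level is ωB97M-V/def2-TZVP//B3LYP-D3(BJ)/def2-SVP in the gas phase, energies are told in electronic energy and a barrier is measured from the complex of the two partners, save where something else is named. Bending each partner into its saddle-point shape has its price: the electronic distortion energy of partner B at B3LYP-D3(BJ)/def2-SVP in the gas phase, 10.8 kcal/mol, is smaller than that of partner A, 16.2 kcal/mol. The 16.2 kcal/mol of electronic energy to distort partner A, the 10.8 kcal/mol of electronic energy to distort partner B and the electronic interaction energy of -16.4 kcal/mol between them add up to the barrier of 10.6 kcal/mol in electronic energy above the separated molecules at B3LYP-D3(BJ)/def2-SVP in the gas phase. Over the whole step the calculation gives a -54.4 kcal/mol reaction energy at ωB97M-V/def2-TZVP//B3LYP-D3(BJ)/def2-SVP in the gas phase, in electronic energy, between the minima at the two ends of the path. The climb to the saddle point comes out as an 18.4 kcal/mol barrier at ωB97M-V/def2-TZVP//B3LYP-D3(BJ)/def2-SVP in the gas phase, in electronic energy, above the complex of the two partners. The blind forecast of 18.5 kcal/mol for the barrier in electronic energy above the complex of the two partners at ωB97M-V/def2-TZVP//B3LYP-D3(BJ)/def2-SVP in the gas phase turned out 0.1 kcal/mol too high, which counts as a hit.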